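`C[Si](C)(C)C[C:6]1=[C:2](F)[C:9](=[O:10])[C:7](=[O:3])[O:1]1>>C[Si](C)(C)C[C:6]([C:2](F)=[C:9]=[O:10])=[O:1].[C-:7]#[O+:3]`

`Fc1ccc([C:6]2=[C:2](F)[C:9](=[O:10])[C:7](=[O:3])[O:1]2)cc1>>[O+:3]#[C-:7].Fc1ccc([C:6](=[O:1])[C:2](F)=[C:9]=[O:10])cc1`

Read from left to right, both reactions drawn here are of one class: each is a loss of carbon monoxide from a furan-2,3-dione to an alpha-oxoketene.

The single change sits on C6: the (trimethylsilyl)methyl member has a (trimethylsilyl)methyl group there, the 4-fluorophenyl member a 4-fluorophenyl group. Everything else in the two reactants is the same. Each reactant has a five-membered ring. Going round it: O1, C6, C2, C9, C7, then back to O1. C6 and C2 share a double bond, C2 carries a fluorine, and C9 and C7 are neighbouring carbonyl carbons, with O10 on C9 and O3 on C7. In both reactions two bonds break, O1-C7 and C7-C9, and C7 leaves the ring with O3 on it. No pair of atoms becomes newly bonded. In the remaining chain, O1-C6 rises to a double bond, C2-C6 drops to a single bond and C2-C9 rises to a double bond; in the leaving fragment, O3-C7 rises to a triple bond. Each reaction gives two products: carbon monoxide, made of C7 and O3, and an open-chain alpha-oxoketene with O1 as a ketone oxygen on C6, and C2 between C6 and the ketene carbon C9. The changed group stays on C6 in that product. C6 gains or loses no bond to a new partner, and it lies next to O1, which loses C7. In the (trimethylsilyl)methyl member a methylene carbon links C6 to the silicon; in the 4-fluorophenyl member a carbon of the benzene ring is bonded to C6, with the group's fluorine on the opposite side of that ring.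

The zero of both barriers is the reactant at its lowest located minimum; both levels use one set of geometries, optimised at B3LYP-D3(BJ)/def2-SVP; no lower barrier is named where the two lie within 1.0 kcal/mol; every barrier below is an electronic energy in the gas phase.

The (trimethylsilyl)methyl member comes to a barrier of 31.5 kcal/mol at B3LYP-D3(BJ)/def2-SVP, the 4-fluorophenyl member to one of 35.9 kcal/mol; the gap is 4.4 kcal/mol, and the lower barrier is the (trimethylsilyl)methyl member's.

The (trimethylsilyl)methyl member's barrier stands at 28.3 kcal/mol and the 4-fluorophenyl member's at 32.1 kcal/mol at B3LYP-D3(BJ)/def2-TZVP: the two lie 3.8 kcal/mol apart, and the (trimethylsilyl)methyl member has the lower barrier.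

The (trimethylsilyl)methyl member's barrier moves by -3.2 kcal/mol from B3LYP-D3(BJ)/def2-SVP to B3LYP-D3(BJ)/def2-TZVP, the 4-fluorophenyl member's by -3.8 kcal/mol; taken as the 4-fluorophenyl member's barrier less the (trimethylsilyl)methyl member's, the gap is +4.4 kcal/mol at B3LYP-D3(BJ)/def2-SVP and +3.8 kcal/mol at B3LYP-D3(BJ)/def2-TZVP, a move of 0.6 kcal/mol.

With 391 pairs of 284 reactions of this class counted, a single barrier moves by a median of 3.5 kcal/mol, the gap of a pair by a median of 0.2 kcal/mol, signs left aside; eight of ten gaps stay within 0.7 kcal/mol; taken over the 226 pairs whose gap is called at B3LYP-D3(BJ)/def2-SVP: the same order at B3LYP-D3(BJ)/def2-TZVP in 209, the other order in none, too close to call in 17; this pair is one of those counted.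

When a further pair of the class is taken up, the gap at B3LYP-D3(BJ)/def2-TZVP is estimated as the gap at B3LYP-D3(BJ)/def2-SVP, plus or minus 0.7 kcal/mol in eight cases of ten; the barriers themselves move at least twice as far: 3.5 kcal/mol in the median against 0.2 kcal/mol; what is counted is what the change of level does to a pair's gap, not the error of either level.

With 0.6 kcal/mol, the move of this pair's gap lies within the allowance of 0.7 kcal/mol; and the order stands: the lower barrier is the (trimethylsilyl)methyl member's at B3LYP-D3(BJ)/def2-SVP and at B3LYP-D3(BJ)/def2-TZVP.

How often such an estimate holds was counted on some computed cases of the class; for further cases it may hold less often.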